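Note to self, working from the drawing: `CC[C@@H:1]1[CH:9]=[CH:5][CH:3]=[CH:2]1>>CC[C:1]1=[CH:9][CH:5]=[CH:3][CH2:2]1`.

Groups at the reacting atoms, going by the labels. C1 carries the ethyl group and H1, and its ring neighbours are C9 and C2. C2 is a ring carbon with one hydrogen of its own in the reactant and no substituent. C9 also has one hydrogen and no substituent, and the same goes for C5 and C3. The ethyl group is therefore the one branch on the ring, and it stands on the carbon that gives up H1. The carbon that takes up H1 is an unsubstituted neighbour of that branched carbon. Neither molecule carries a formal charge.

As drawn, from left to right, this step is a [1,5]-sigmatropic hydrogen shift.

Now the two structures side by side. Both are five-membered carbon rings with two ring double bonds, so both are ethyl-substituted cyclopentadienes, and the two are isomers. In the reactant the double bonds lie between C9 and C5 and between C3 and C2. C1 is the saturated ring carbon there, joined to four atoms: the ethyl carbon, H1, C9 and C2. In the product the double bonds lie between C1 and C9 and between C5 and C3. C2 is now the saturated ring carbon, a methylene carbon holding the former H1 and its original hydrogen. The ethyl group stays on C1, which in the product is a double-bonded ring carbon with three neighbours.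

The bond changes, one by one. One bond forms and one breaks: H1-C2 forms and H1-C1 breaks, which carries H1 from C1 over to its ring neighbour C2. The ring bonds respond around the rest of the ring. C1-C9 rises to a double bond, and C5-C3 rises to a double bond. C9-C5 drops to a single bond, and C3-C2 drops to a single bond. That makes four ring bonds that change order as drawn, and the ethyl group's own bonds stay as they are. The whole step is one hydrogen moving between two bonded ring carbons while the double bonds of the ring move round by one position.

A bond's progress is the share made of its change in Wiberg bond order from end to end of the path; the energies, electronic, in the gas phase, at B3LYP-D3(BJ)/def2-SVP, count from the minimum at the reactant end of the path. 24.4 kcal/mol is the barrier, -3.6 kcal/mol the reaction energy. The saddle point in numbers: H1-C2 1.32 Å (bond order 0.44) and H1-C1 1.31 Å (bond order 0.44). At the saddle point the two forming and breaking bonds have come 49% of their way on the mean; its class, 508 steps computed alike, has a median of 49%, with eight of ten from 47% to 51%: this step lies inside that span. Cut in two at their median reaction energy, -3.4 kcal/mol, these steps stand so: the half with the lower reaction energies has its saddle points at a median of 49%, the other half at 50%: within a point of each other: in this class the two halves do not part; this step is of the half with the lower reaction energies. Over 87 classes computed alike the classes' saddle points lie at a median of 27% in the most downhill third of the classes, by their median reaction energies (-107.9 kcal/mol to -31.5 kcal/mol), of 39% in the middle third and of 51% in the third at the uphill end (-9.5 kcal/mol to +39.7 kcal/mol); this step's class, at -3.4 kcal/mol, stands in the last third; for related steps textbooks know this direction, the more downhill the earlier the saddle point, as the Hammond postulate. A next step of this step's class has 2 points to allow for around the class's median: eight of ten or more of its steps keep within that.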